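Let us put on the board what the forecaster could see, and what not. It had the two drawn structures, `[H]/N=C\[N@+:2]1(O)[CH-:1][C@H:5]1C` and `[H]/N=C\[N:2](O)/[CH:1]=[CH:5]\C`, the list of bonds that change, the level and the medium. It had no energy, no length and no bond order from any calculation.

What do the drawings say by themselves? The reactant is a ring of three atoms: N2, C1 and C5. N2 carries a formal positive charge, a hydroxyl group and the carbon of an imine group. C1 carries a formal negative charge. C5 carries a methyl group. In the product the ring is gone. N2-C5 breaks, and C1-C5 rises to a double bond. Both formal charges have vanished from the drawing, and N2 stays bonded to C1.

Now the reasoning from these drawings alone. The forecaster reasoned that the electron pair of the breaking bond would stay on nitrogen and cancel its positive charge. It reasoned that the lone pair on the carbanion carbon would move in between the two ring carbons and become the new pi bond. The forecaster argued that opening the small ring, erasing the charge separation and making a pi bond should all push the same way. The forecaster also thought that the methyl group would help the departing carbon take up some positive character. The barrier was therefore expected to be low. The forecaster inferred that so exothermic a step should pass its transition state early. The breaking bond was expected to be stretched only moderately there.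

We go to the geometry, and the bond to ask about is the one that opens the ring. The calculation gives an N2-C5 distance of 1.52 Å at the reactant end of the path and then an N2-C5 distance of 1.80 Å at the transition state. On this length, the forecast of 1.92 Å for N2-C5 came out 0.12 Å too long, which counts as a hit.

How far along is the saddle point in terms of bonding? A word on terms: by bond order is meant the Wiberg bond order in the IAO basis, by charge the IAO charge, at B3LYP-D3(BJ)/def2-SVP. The calculation finds N2-C5 with a bond order of 0.52 at the transition state and C1-C5 with a bond order of 1.21. On that scale, N2-C5 has covered 40% of the way to its product bond order. As for the course between the two minima, the path has a single stage. On the position of the saddle point: the blind forecast that the transition state would be early holds: the transition state is early.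

Now we need energies, and a convention for them: barriers are counted from the minimum at the reactant end of the path; unless something else is named they are given in electronic energy, in the gas phase, at M06-2X/def2-TZVP//B3LYP-D3(BJ)/def2-SVP. For the whole step the calculation gives a reaction energy in electronic energy between the minima at the two ends of the path at M06-2X/def2-TZVP//B3LYP-D3(BJ)/def2-SVP in the gas phase that comes to -57.3 kcal/mol. What remains is the height of the climb out of the ring. The calculation gives a barrier in electronic energy above the minimum at the reactant end of the path at B3LYP-D3(BJ)/def2-SVP in the gas phase that comes to 7.7 kcal/mol. On the same geometries it gives a barrier in electronic energy above the minimum at the reactant end of the path at ωB97M-V/def2-TZVP//B3LYP-D3(BJ)/def2-SVP in the gas phase that comes to 11.2 kcal/mol. The third functional gives a barrier in electronic energy above the minimum at the reactant end of the path at M06-2X/def2-TZVP//B3LYP-D3(BJ)/def2-SVP in the gas phase that comes to 12.9 kcal/mol. On that barrier, the blind forecast of 7.0 kcal/mol for the barrier in electronic energy above the minimum at the reactant end of the path at M06-2X/def2-TZVP//B3LYP-D3(BJ)/def2-SVP in the gas phase came out 5.9 kcal/mol too low.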